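In `N[C:4](N)=[CH:2][CH2:3][OH:8]>>N[C:4](N)([OH:8])[CH:2]=[CH2:3]` the bond to make is C4-O8 and the bond to break is C3-O8. Reading the drawing: O8 starts on C3, the carbon at the end of the chain, and finishes on C4, the carbon that carries both amino groups. The hydroxyl group changes carbons and keeps its hydrogen. C2 sits between those two carbons and bears no oxygen on either side. The double bond has to shift as well: C4-C2 drops to a single bond and C3-C2 rises to a double bond. So C4 goes from a doubly bonded carbon to one with four single bonds, and C3 ends as a methylene end. Nothing leaves and nothing comes in: one molecule rearranges into an isomer. At the saddle point the reacting atoms form a ring of four atoms: C4, C2, C3 and O8.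

The saddle point and the minima on both sides were optimised at B3LYP-D3(BJ)/def2-SVP, in the gas phase. Every other level here is a single point on those geometries. Open for me: how high is this barrier at the geometry's own level? How far does the number differ at each other level, and in which direction? How large is the reaction energy at each level?

What follows is electronic energy at B3LYP-D3(BJ)/def2-SVP in the gas phase wherever nothing else is named, with each barrier counted from the minimum at the reactant end of the path.

Shifts now, the barriers themselves afterwards. To start, going from B3LYP-D3(BJ)/def2-SVP to B3LYP/def2-SVP//B3LYP-D3(BJ)/def2-SVP, in electronic energy in the gas phase, moves the barrier, counted from the minimum at the reactant end of the path, by 1.0 kcal/mol, which counts as about the same. Next, going from B3LYP-D3(BJ)/def2-SVP to M06-2X/def2-TZVP//B3LYP-D3(BJ)/def2-SVP, in electronic energy in the gas phase, raises the barrier, counted from the minimum at the reactant end of the path, by 1.1 kcal/mol. And going from B3LYP-D3(BJ)/def2-SVP to ωB97M-V/def2-TZVP//B3LYP-D3(BJ)/def2-SVP, in electronic energy in the gas phase, lowers the barrier, counted from the minimum at the reactant end of the path, by 2.8 kcal/mol.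

With the shifts written down, on to the heights, in the same order of levels. The list starts from the geometry's own level, with a barrier of 56.9 kcal/mol in electronic energy above the minimum at the reactant end of the path at B3LYP-D3(BJ)/def2-SVP in the gas phase. Next on the list stands a barrier of 57.9 kcal/mol in electronic energy above the minimum at the reactant end of the path at B3LYP/def2-SVP//B3LYP-D3(BJ)/def2-SVP in the gas phase. Then comes a barrier of 58.0 kcal/mol in electronic energy above the minimum at the reactant end of the path at M06-2X/def2-TZVP//B3LYP-D3(BJ)/def2-SVP in the gas phase. The list closes with a barrier of 54.1 kcal/mol in electronic energy above the minimum at the reactant end of the path at ωB97M-V/def2-TZVP//B3LYP-D3(BJ)/def2-SVP in the gas phase.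

Still open are the two ends of the path, set against each other: the chain with its hydroxyl group on C3, and the one with it on C4. Same order of levels again. The geometry's own level comes with a 4.6 kcal/mol reaction energy in electronic energy between the minima at the two ends of the path at B3LYP-D3(BJ)/def2-SVP in the gas phase. Next stands a 5.0 kcal/mol reaction energy in electronic energy between the minima at the two ends of the path at B3LYP/def2-SVP//B3LYP-D3(BJ)/def2-SVP in the gas phase. Then comes a 2.6 kcal/mol reaction energy in electronic energy between the minima at the two ends of the path at M06-2X/def2-TZVP//B3LYP-D3(BJ)/def2-SVP in the gas phase. The list closes with a 1.8 kcal/mol reaction energy in electronic energy between the minima at the two ends of the path at ωB97M-V/def2-TZVP//B3LYP-D3(BJ)/def2-SVP in the gas phase.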